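In `COC(OC)/[N:5]=[C:6](\C)[N:8]=[N+:9]=[N-:3]>>COC(OC)[n:5]1[c:6](C)[n:8][n:9][n:3]1` the forecaster pictured an open chain closing on itself.

The step drawn here, read from left to right, is an azide-tetrazole ring closure.

What is joined to what? On the open side N5 carries a dimethoxymethyl group and is double-bonded to C6. C6 also carries a methyl group and N8, and N8 starts the azide chain that runs through N9 to N3. N9 bears a formal positive charge and N3 a formal negative one. The new bond is N5-N3, and it closes the ring. The product `COC(OC)n1nnnc1C` has a five-membered ring and no formal charges.

Can the chain reach its far end as drawn? The forecaster reasoned that the drawn arrangement already pointed the lone pair of N5 toward the azide chain. It concluded that no isomerization about the carbon-nitrogen double bond would be needed.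

What should the climb cost? The forecaster expected the bending of the azide and its loss of linearity to be the main cost. It reasoned that the chain would also have to become planar. The two oxygens of the dimethoxymethyl group should slightly lower the nucleophilicity of N5 and push the barrier up a little. The methyl group on C6 should help marginally. The forecaster reasoned its way from these costs to a figure for the barrier.

Where should the saddle point lie? The forecaster expected a clearly exothermic closure. It reasoned that the forming distance would stand roughly midway between the contact in the open form and the ring bond of the tetrazole. The forecaster concluded that the transition state would be central.

How high is the barrier? What follows is electronic energy at ωB97M-V/def2-TZVP on geometries from B3LYP-D3(BJ)/def2-SVP in the gas phase wherever nothing else is named, with each barrier counted from the reactant at its lowest located minimum. The calculation gives a barrier in electronic energy above the reactant at its lowest located minimum at ωB97M-V/def2-TZVP//B3LYP-D3(BJ)/def2-SVP in the gas phase that comes to 15.1 kcal/mol. The blind forecast of 17.0 kcal/mol for the barrier in electronic energy above the reactant at its lowest located minimum at ωB97M-V/def2-TZVP//B3LYP-D3(BJ)/def2-SVP in the gas phase was 1.9 kcal/mol too high, which counts as a hit.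

How much energy separates the two sides? The closure comes with a -19.5 kcal/mol reaction energy in electronic energy between the separate, relaxed molecules of the two sides at ωB97M-V/def2-TZVP//B3LYP-D3(BJ)/def2-SVP in the gas phase.

What does the path look like? The path runs in one stage. Its saddle point carries a single imaginary frequency of 270i cm-1.

How long is the new bond there? The closed ring has N5-N3 measuring 1.35 Å at the product end of the path. The optimised saddle point has N5-N3 measuring 2.12 Å at the transition state. The forecast of 2.00 Å for N5-N3 was 0.12 Å too short, which counts as a hit.

The charges are IAO charges and the bond orders are of Wiberg's kind, in the IAO basis, at B3LYP-D3(BJ)/def2-SVP. How far have the changing bonds come at the saddle point? The new ring bond appears with an N5-N3 bond order of 0.36 at the transition state, and the bond from N5 into the chain has an N5-C6 bond order of 1.69. Along the azide side the optimised structure has a C6-N8 bond order of 1.16 and an N9-N3 bond order of 2.20. N5-N3 stands at 27% of its change in bond order. The blind forecast that the transition state would be central does not hold: the saddle point is early.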